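Question: which bonds change in the step `C[N-:6][N+:4]#[C:3]C(F)(F)F.CC(=O)[C:2](C)=[CH2:8]>>CC(=O)[C@:2]1(C)[N:6](C)[N:4]=[C:3](C(F)(F)F)[CH2:8]1`, and what stands at its reacting atoms?

As drawn, from left to right, this step is a 1,3-dipolar cycloaddition of a nitrile imine to an alkene.

C3-C8 and N6-C2 are the two bonds to be made, and no atom pair comes apart. The C3-N4 bond, drawn triple in the nitrile imine, is drawn double in the product, and C8-C2 drops to a single bond. Each new bond joins one end of the nitrile imine to one end of the alkene: C3 pairs with C8, and N6 pairs with C2.

In the nitrile imine, N6 carries a methyl group and the formal negative charge, N4 carries the formal positive charge, and C3 carries a trifluoromethyl group. In the alkene, C8 is a methylene end, and C2 bears a methyl group and an acetyl group.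

The product is a neutral molecule built on a five-membered ring of C2, N6, N4, C3 and C8, with the formal charges of N6 and N4 gone. In it, C8 is a ring methylene group between C3 and C2. C2 has four different substituents and is drawn with one defined configuration.

Both levels are run on one set of geometries, from B3LYP-D3(BJ)/def2-SVP; all energies are electronic energies in the gas phase; a reaction energy is the difference between the separate, relaxed molecules of the two sides. From B3LYP/def2-SVP to B3LYP-D3(BJ)/def2-SVP this step's reaction energy goes from -58.6 kcal/mol to -67.8 kcal/mol: a shift of -9.2 kcal/mol. Within the class, over 323 counted steps, the median shift is -7.1 kcal/mol, with eight of ten between -9.2 kcal/mol and -5.6 kcal/mol; this step, one of those counted, lies at the lower end of that span. As to a further step of the class, the estimate of the reaction energy at B3LYP-D3(BJ)/def2-SVP is the value at B3LYP/def2-SVP less 7.1 kcal/mol, usually to within 2.1 kcal/mol (how far that span reaches from its median); the margin is on the shift between the two levels alone, not on how accurate either level is. Applied to this step, the rule turns -58.6 kcal/mol into -65.7 kcal/mol (less 7.1 kcal/mol); the calculation at B3LYP-D3(BJ)/def2-SVP has -67.8 kcal/mol, a gap of 2.1 kcal/mol, inside the margin.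

How often such an estimate holds was counted on some computed cases of the class; for further cases it may hold less often.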